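Start with what hangs on the ring. `COC[C@H:2]1[CH:8]=[CH:7][CH2:1][N:4]=[N:5]1` is a six-membered ring of four carbons and two nitrogens, and it carries one substituent, a methoxymethyl side chain on C2. C2 also holds one hydrogen and is the only stereocentre in the drawing. Across the ring, C1 is a plain methylene carbon with two hydrogens and no substituent. Each of these two carbons has a ring nitrogen on one side: C2 is bonded to N5 and C1 to N4, and N4 and N5 are joined by a double bond. On its other side, each carbon touches the ring alkene: C2 is bonded to C8, C1 to C7, and C8 and C7 are joined by a double bond. The ether oxygen stands one carbon away from C2, outside the ring, and it has no bond to change here.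

The reaction as drawn is `COC[C@H:2]1[CH:8]=[CH:7][CH2:1][N:4]=[N:5]1>>COC/[CH:2]=[CH:8]\[CH:7]=[CH2:1].[N:4]#[N:5]`. One ring goes in and two molecules come out, a diene and dinitrogen. Reading the two sides against each other, two bonds break: C2-N5 and C1-N4. The two nitrogens leave as one molecule, and N4-N5 rises to a triple bond. The four carbons stay joined in a chain, C2, C8, C7, C1. The double bond of that chain gives way to two new ones at its ends: C2-C8 rises to a double bond, C7-C1 rises to a double bond, and C8-C7 drops to a single bond. The side chain ends up on C2 at one end of the diene, cis across C2-C8 as drawn, and the stereocentre at C2 is gone. How high is the pass from this ring to the diene and dinitrogen?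

Each number in a solvent rests on single points at the gas-phase geometries, in electronic energy at B3LYP-D3(BJ)/def2-SVP, and is set against the gas phase; the barrier is counted from the minimum at the reactant end of the path; up to 0.5 kcal/mol counts as about the same. For the loss of dinitrogen from this ring, the calculation gives a barrier of 13.4 kcal/mol in the gas phase. In the conductor-like model acetonitrile raises the barrier by 2.2 kcal/mol and toluene raises it by 1.2 kcal/mol. In SMD acetonitrile raises the barrier by 2.8 kcal/mol and toluene raises it by 1.5 kcal/mol. Between the conductor-like model and SMD the barrier differs most for acetonitrile: by 0.6 kcal/mol, SMD's being the higher. By charge is meant the IAO charge. The labelled atoms are the carbons C2, C8, C7 and C1 and the nitrogens N4 and N5 of the ring as drawn; at them C2-N5 and C1-N4 break, C2-C8 and C7-C1 rise to double bonds, N4-N5 rises to a triple bond and C8-C7 drops to a single bond. Signs aside, the labelled atoms bear about as much charge at the transition state as at the reactant end of the path. In every 100 steps computed alike whose labelled atoms bear about as much charge, signs aside, at the transition state, acetonitrile in the conductor-like model lowers the barrier in 51, raises it in 16 and leaves it about the same in 33: this step belongs to the 16 with the higher barrier; in SMD acetonitrile raises this step's barrier.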